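The forecaster could see the drawn reaction, the bonds that change, the level, the medium and the question put to it, and it could see no number of the calculation. The reaction is `c1ccc(C/[C:8](=[O+:2]/[O-:7])[CH2:6]c2ccccn2)nc1>>c1ccc(C/[C:8]([O:2][OH:7])=[CH:6]\c2ccccn2)nc1`. The step drawn here, read from left to right, is a 1,4-shift of a hydrogen from the syn alkyl group of a carbonyl oxide to its end oxygen. In the reactant, C8 bears O2, and O2 bears O7; the drawing puts a formal positive charge on O2 and a formal negative charge on O7. C8 is also joined to C6 and to a pyridylmethyl group, and C6 carries H6 and a second pyridyl ring. H6-C6 breaks and H6-O7 forms. On the drawing, C8-O2 drops to a single bond and C6-C8 rises to a double bond.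

The forecaster reasoned that the negatively charged O7 would act as the nucleophilic end of the carbon-oxygen-oxygen unit. It reasoned that the pyridyl ring on C6 should weaken the carbon-hydrogen bond to H6. The forecaster expected the developing C6-C8 double bond to conjugate with that ring. The forecaster argued that this conjugation should stabilise the product side and with it the transition state. The forecaster judged that the syn position of O7 should hold H6 close to it. It reasoned that the help from the ring should lower the barrier. The forecaster pictured H6 roughly midway between C6 and O7 at the saddle point. It expected H6-C6 to be somewhat stretched and H6-O7 to be somewhat longer than its final value. The forecaster concluded that the transition state would be central.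

For the energies, energies are given in electronic energy at ωB97M-V/def2-TZVP//B3LYP-D3(BJ)/def2-SVP in the gas phase, unless something else is named, and a barrier is counted from the reactant at its lowest located minimum. The step costs a barrier in electronic energy above the reactant at its lowest located minimum at ωB97M-V/def2-TZVP//B3LYP-D3(BJ)/def2-SVP in the gas phase that comes to 15.9 kcal/mol. The blind forecast of 15.0 kcal/mol for the barrier in electronic energy above the reactant at its lowest located minimum at ωB97M-V/def2-TZVP//B3LYP-D3(BJ)/def2-SVP in the gas phase was 0.9 kcal/mol too low, which counts as a hit. Across the whole step the calculation arrives at a reaction energy of -23.0 kcal/mol in electronic energy between the separate, relaxed molecules of the two sides at ωB97M-V/def2-TZVP//B3LYP-D3(BJ)/def2-SVP in the gas phase. The path runs in one stage. The saddle point on this path carries a single imaginary frequency of 1516i cm-1. In that mode, H6-O7 makes up 61% of the stretching of the two forming and breaking bonds in the imaginary mode, and H6-C6 makes up 39% of the stretching of the two forming and breaking bonds in the imaginary mode.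

Now the distances around the migrating atom. On the carbon side the path opens with H6-C6 at 1.11 Å at the reactant end of the path. Next comes H6-C6 at 1.34 Å at the transition state. The forecast of 1.34 Å for H6-C6 was exactly right, which counts as a hit. The oxygen side of the optimised structure has H6-O7 at 1.37 Å. The forecast of 1.25 Å for H6-O7 was 0.12 Å too short. The path closes with H6-O7 at 0.97 Å at the product end of the path.

The electronic structure adds further detail, and the bond orders are of Wiberg's kind, in the IAO basis and the charges are IAO charges, at B3LYP-D3(BJ)/def2-SVP. The two bonds to the migrating atom show H6-C6 with a bond order of 0.50 at the transition state and H6-O7 with a bond order of 0.36. The heavy-atom frame shows C6-C8 with a bond order of 1.27 and C8-O2 with a bond order of 1.33. The migrating atom opens with a charge of 0.17 e on H6 at the reactant end of the path and then shows a charge of 0.25 e on H6 at the transition state. The carbon it leaves opens with a charge of -0.29 e on C6 at the reactant end of the path and then shows a charge of -0.35 e on C6 at the transition state. The oxygen that receives it opens with a charge of -0.46 e on O7 at the reactant end of the path and then shows a charge of -0.39 e on O7 at the transition state.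

The remaining question is the position of the saddle point on the path. For the bond that breaks, H6-C6 stands at 44% of its change in bond order. For the bond that forms, H6-O7 stands at 41% of its change in bond order. On average the two forming and breaking bonds stand at 43% of their change in bond order. At the transition state, H6-C6 and H6-O7 are about equally far along. The blind forecast that the transition state would be central holds: the saddle point is central.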